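Bonds to make and break, read off `Fc1cc(F)cc([C:1]2=[CH:8][C@@H:9]([B:5]3OCCO3)[CH:4]=[CH:7]2)c1>>Fc1cc(F)cc([C:1]2=[CH:7][C@H:4]([B:5]3OCCO3)[CH:9]=[CH:8]2)c1`: B5-C4 forms and B5-C9 breaks. As drawn, from left to right, this step is a [1,5]-sigmatropic shift of a boryl group around a cyclopentadiene ring. The two sides of this step are mirror images of one molecule, which a drawing without stereo marks does not show: the step is degenerate.

The reactant is built on a five-membered carbon ring that runs C1, C8, C9, C4, C7 and closes back on C1. Its two double bonds, as drawn, are C1-C8 and C4-C7. C9 is the one saturated ring carbon, and it carries a hydrogen and the boron B5. That boron belongs to a second five-membered ring, made of B5, two oxygens and two methylene carbons, so B5 has three neighbours in the reactant: C9 and the two oxygens. C4, the atom that takes up the boron, is a ring carbon with one hydrogen, double-bonded to C7 and singly bonded to C9. C4 and C9 are directly joined, so B5 ends up on the ring neighbour of the carbon it started on. C1 carries the aryl group, a phenyl ring with a fluorine at each of its two meta positions. C7 and C8 each bear one hydrogen. The ring's double bonds are redrawn in the same step: C1-C8 drops to a single bond, C4-C7 drops to a single bond, C9-C8 rises to a double bond and C7-C1 rises to a double bond. In the product C4 is the saturated ring carbon, with its hydrogen and B5, and C9 is a double-bonded carbon with one hydrogen.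

Gas phase, electronic energies, barriers from the reactant at its lowest located minimum; the geometries come from B3LYP-D3(BJ)/def2-SVP. This step's barrier is 13.4 kcal/mol at B3LYP-D3(BJ)/def2-SVP and 13.3 kcal/mol at ωB97M-V/def2-TZVP: it moves by -0.1 kcal/mol. The median move among 92 steps of its class computed alike is -0.7 kcal/mol; eight of ten moves range from -2.2 kcal/mol to +0.2 kcal/mol: this step lies inside that span. The allowance is larger than the size of the class's median move, -0.7 kcal/mol, and carries more weight; take the barrier at B3LYP-D3(BJ)/def2-SVP of a next step computed alike and add the median of its class; the barrier at ωB97M-V/def2-TZVP should lie within 1.5 kcal/mol of that: it held in eight of ten or more of these steps. The bare distance between this step's two barriers is 0.1 kcal/mol; adding the median gives 12.7 kcal/mol and leaves 0.6 kcal/mol: within the allowance; for this one step adding the median widens the miss. This step is not among the 92 steps counted.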